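What does a single group on a nitrogen atom do to a step when everything else in the molecule stays the same? The acetoxymethyl member reacts as `CC(=O)OC[N+:9]([BH-:8](C)C)=[CH2:2]>>CC(=O)OC[N:9]([B:8](C)C)[CH3:2]`, and the isopropyl member reacts as `CC(C)[N+:9]([BH-:8](C)C)=[CH2:2]>>CC(C)[N:9]([B:8](C)C)[CH3:2]`. In both reactants, B8 carries two methyl groups and H8, and N9 is bonded to B8, to the varied group and, by a double bond, to the methylene carbon C2. Formal charges stand on the reactants: plus on N9 and minus on B8. H8 leaves B8 for C2: B8-H8 breaks, H8-C2 forms, and C2-N9 drops to a single bond.

The two starting molecules are `[CH2:2]=[N+:9](COC(C)=O)[BH-:8](C)C` and `[CH2:2]=[N+:9]([BH-:8](C)C)C(C)C`. The acetoxymethyl group places a methylene carbon between N9 and an ester oxygen, while the isopropyl group is attached through a carbon bearing two methyl groups. The varied group stands on N9, which keeps all its neighbours throughout. B8 and C2, the atoms that lose and gain H8, are both bonded to N9, so the group sits next to each of them. How far does its influence reach? Does it touch the barrier, the bonds to H8, the charge on the receiving carbon, the energy at the end of the step?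

Read every energy as electronic energy at ωB97M-V/def2-TZVP on geometries from B3LYP-D3(BJ)/def2-SVP in the gas phase unless the sentence names something else, and every barrier as measured from the reactant at its lowest located minimum. For the step as a whole, going from the acetoxymethyl member to the isopropyl member raises the barrier in electronic energy above the reactant at its lowest located minimum at ωB97M-V/def2-TZVP//B3LYP-D3(BJ)/def2-SVP in the gas phase by 4.2 kcal/mol, from 24.2 kcal/mol to 28.4 kcal/mol. A second pair of barriers stands beside these: the barrier in electronic energy above the reactant at its lowest located minimum at B3LYP-D3(BJ)/def2-SVP in the gas phase for the isopropyl member, 29.2 kcal/mol, is higher than that for the acetoxymethyl member, 25.4 kcal/mol.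

Now to the transition states. Bond orders are Wiberg bond orders in the IAO basis and charges are IAO charges, at B3LYP-D3(BJ)/def2-SVP. The transition state is early in both members. C2 is bonded to N9 and receives H8. The next bond to ask about is H8-C2, and the optimised structures answer: H8-C2 at the transition state of the acetoxymethyl member, 1.97 Å, is longer than that bond at the transition state of the isopropyl member, 1.88 Å. What charge does the receiving carbon carry at this point? The charge on C2 at the transition state of the isopropyl member, -0.01 e, is more negative than that at the transition state of the acetoxymethyl member, 0.03 e. B8 also sits on N9, and the questions for that side concern the bond it gives up and the charges on the two atoms of that bond. The two members are about the same in the B8-H8 distance, the charge on B8 and the charge on H8, all at the transition state.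

Where does the step end? In each product, as in `C[B:8](C)[N:9]([CH3:2])COC(C)=O` and `C[B:8](C)[N:9]([CH3:2])C(C)C`, N9 carries the boron atom, the new methyl group built from C2 and the former H8, and the varied group, and the formal charges are gone. The reaction energy in electronic energy between the reactant and the product, each at its lowest located minimum at ωB97M-V/def2-TZVP//B3LYP-D3(BJ)/def2-SVP in the gas phase for the isopropyl member, -33.8 kcal/mol, is higher than that for the acetoxymethyl member, -39.5 kcal/mol.

Does the barrier go along with the H8-C2 distance at the transition state?

In this pair the lower barrier in electronic energy above the reactant at its lowest located minimum at ωB97M-V/def2-TZVP//B3LYP-D3(BJ)/def2-SVP in the gas phase goes with the longer H8-C2 distance at the transition state.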